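Read off `C=[C:8]1[C:4](=O)[NH:5][C:2]1=C>>C=[C:8]=[C:4]=O.C=[C:2]=[NH:5]`, C4 carries a carbonyl oxygen, N5 carries one hydrogen, and C2 and C8 each carry a methylene group on a double bond. A class here gathers steps in which the same bonds change; in this step a carbon-carbon bond breaks, a carbon-nitrogen bond breaks, a carbon-carbon single bond becomes a double bond and a carbon-nitrogen single bond becomes a double bond; its fellow members are steps that start from one molecule, from two public data sets, recomputed here. The sorting looks at the changing bonds and at which of them share an atom, at nothing beyond in the molecule; the members hold up to 9 non-hydrogen atoms. The starting material `C=[C:2]1[NH:5][C:4](=O)[C:8]1=C` is a four-membered ring in which the amide unit of C4 and N5 is tied to a pair of methylene-bearing carbons, C8 on the carbonyl side and C2 on the nitrogen side. Two ring bonds break, and they share no atom. C2-C8 breaks, the bond between the two methylene-bearing carbons. N5-C4 breaks, the amide bond. C4-C8 rises to a double bond, and N5-C2 rises to a double bond. At the saddle point the reacting atoms C2, C8, C4 and N5 form a ring of four atoms. Two open chains result. In `C=[C:8]=[C:4]=O`, a methyleneketene, C8 and C4 each now bear two double bonds. In `C=[C:2]=[NH:5]`, a ketenimine, C2 now bears two double bonds, and N5 with its hydrogen stands at the end of the chain. In this class one molecule passes through the saddle point; its barriers here are measured from the minimum at the reactant end of the path, at B3LYP-D3(BJ)/def2-SVP, gas phase, on that level's own geometries and harmonic frequencies. No vibration is ever at rest; what all of them keep at absolute zero is the zero-point energy, and its change enters the barrier. With zero-point energy the barrier of this step reads 74.0 kcal/mol, in electronic energy 77.9 kcal/mol: they differ by the correction, -3.9 kcal/mol. -3.1 kcal/mol is the median correction over 77 of the class's steps, and -3.9 kcal/mol to -1.9 kcal/mol holds four in five of them; the step told here lies at the lower end of that range. A margin of 1.2 kcal/mol around the electronic barrier less 3.1 kcal/mol took in at least four in five of these steps: keep it for a further step. For this step the median correction gives 74.8 kcal/mol, the computed barrier 74.0 kcal/mol: a gap of 0.8 kcal/mol, inside the margin.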